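What the forecaster had in this case is quickly stated: the two structures, the bonds that change, the level, the medium and what was asked. It had no energy, no distance and no bond order from the calculation, and what follows has to be read with that limit in mind.

The step as drawn is `C[C@H](F)[CH:6]=[O+:5][BH3-:3]>>C[C@H](F)[CH2:6][O:5][BH2:3]`.

As drawn, from left to right, this step is a hydride shift from boron to carbon in the Lewis adduct of a borane and a carbonyl compound.

In the drawn reactant, B3 carries H3 and two further hydrogens and is bonded to O5. Boron bears a formal negative charge and O5 a formal positive one. O5 is double-bonded to C6, which carries one hydrogen and is attached to a carbon bearing a methyl group and a fluorine. In the drawn product the former H3 is bonded to C6, O5 is singly bonded to both C6 and B3, and neither of these atoms carries a formal charge. The B3-H3 bond breaks, the H3-C6 bond forms, and C6-O5 drops to a single bond.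

The forecaster reasoned that boron bound at O5 should leave C6 with a strong partial positive charge. It thought that the fluorine on the neighbouring carbon should make C6 slightly more electrophilic. The forecaster judged that the link through O5 should hold H3 close to C6. It assumed that the tight geometry of the shift should still cost energy. From these considerations it judged what height the barrier from the adduct should have. The forecaster reasoned that the same tight geometry should stretch both partial bonds. It expected B3-H3 to be clearly extended at the transition state, and it expected H3-C6 to have closed a good part of the gap to its final length. The forecaster concluded that the transition state should be central.

The calculation can now be set against each of these items in turn, beginning with the energy. The level is ωB97X-D/def2-TZVP//B3LYP-D3(BJ)/def2-SVP in the gas phase and the energies are given in electronic energy, unless something else is named; a barrier is counted from the reactant at its lowest located minimum. The calculation gives a 13.8 kcal/mol barrier in electronic energy above the reactant at its lowest located minimum at ωB97X-D/def2-TZVP//B3LYP-D3(BJ)/def2-SVP in the gas phase. The blind forecast of 13.0 kcal/mol for the barrier in electronic energy above the reactant at its lowest located minimum at ωB97X-D/def2-TZVP//B3LYP-D3(BJ)/def2-SVP in the gas phase lies 0.8 kcal/mol under the calculated value and counts as a hit. For the step as a whole there is a reaction energy of -42.5 kcal/mol in electronic energy between the separate, relaxed molecules of the two sides at ωB97X-D/def2-TZVP//B3LYP-D3(BJ)/def2-SVP in the gas phase.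

The geometry of the saddle point comes next, and the carbon side is the natural place to start. The optimised structure has H3-C6 at 2.09 Å at the transition state. The forecast of 1.45 Å for H3-C6 is 0.64 Å shorter than the calculated value. The path then finishes with H3-C6 at 1.10 Å at the product end of the path. On the boron side the path opens with B3-H3 at 1.22 Å at the reactant end of the path, and the saddle point has B3-H3 at 1.24 Å at the transition state. The forecast of 1.33 Å for B3-H3 is 0.09 Å longer than the calculated value and counts as a hit. The saddle point carries a single imaginary frequency of 275i cm-1. H3-C6 makes up 99% of the stretching of the two forming and breaking bonds in the imaginary mode, and B3-H3 makes up 1% of the stretching of the two forming and breaking bonds in the imaginary mode.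

Distances alone leave open how the electrons have moved, so bond orders and charges are the remaining evidence. The bond orders are of Wiberg's kind, in the IAO basis and the charges are IAO charges, at B3LYP-D3(BJ)/def2-SVP. The two bonds of the transfer appear as H3-C6 with a bond order of 0.06 at the transition state and B3-H3 with a bond order of 0.88. Around the oxygen the calculation finds C6-O5 with a bond order of 1.55 and B3-O5 with a bond order of 0.53. Boron enters with B3 with a charge of -0.25 e at the reactant end of the path beside B3 with a charge of -0.19 e at the transition state. For the migrating atom the corresponding pair is H3 with a charge of -0.05 e at the reactant end of the path and H3 with a charge of -0.02 e at the transition state.

The last question is how far the step has come at the saddle point. H3-C6 has covered 6% of the way to its product bond order, and B3-H3 has covered 11% of the way to its product bond order. On average the two forming and breaking bonds stand at 8% of their change in bond order. The step has a synchronicity of 0.76 at the transition state. At the transition state, B3-H3 and H3-C6 are about equally far along. Along the path the bonds change in one stage. On the look of the transition state, the blind forecast that the transition state would be central does not hold: this is an early transition state.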